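In the reaction `C[C:4](=[CH2:5])[CH-:1][N+:3]#[C:9]c1ccc(C(F)(F)F)cc1>>C[C:4]1=[CH:1][N:3]=[C:9](c2ccc(C(F)(F)F)cc2)[CH2:5]1`, C9 carries a benzene ring with a trifluoromethyl group para to the point of attachment, and a triple bond joins C9 to N3, the atom with the formal positive charge. Next to N3 stands C1, a carbon with one hydrogen and the formal negative charge. C1 is attached to C4, which carries a methyl group and is joined by a double bond to C5, a methylene end with two hydrogens. The step drawn here, read from left to right, is a 1,5-electrocyclisation of a C-vinyl nitrile ylide. The drawing has one bond that forms, C9-C5, and none that breaks. C9 and C5 are the two ends of the chain C9, N3, C1, C4, C5, so a ring closes. The aryl ring stands outside this chain. The product holds a five-membered ring with one nitrogen atom in it, and it carries no formal charge. In the same step C1-C4 rises to a double bond and C4-C5 drops to a single bond. C9-N3 is drawn triple on the left and double on the right. The methyl group stays on C4, the aryl ring stays on C9, and C1 keeps its hydrogen.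

Bond orders are Wiberg bond orders in the IAO basis and charges are IAO charges. Energies are given in electronic energy at B3LYP-D3(BJ)/def2-SVP in the gas phase, unless something else is named, and a barrier is counted from the minimum at the reactant end of the path. Along the path the atoms to look at are C9 and C5, the two ends of the new bond: at 3% of the stretch of the path in which the bonds change the electronic energy at B3LYP-D3(BJ)/def2-SVP in the gas phase is 8.4 kcal/mol above the minimum at the reactant end of the path, with C9-C5 at 2.75 Å (bond order 0.13). N3 stands between C9 and C1 in the chain, and C4 stands between C1 and C5. Where does the transition state lie? The transition state lies at 30% of the stretch of the path in which the bonds change. How high is the barrier? The calculation finds a barrier of 11.1 kcal/mol in electronic energy above the minimum at the reactant end of the path at B3LYP-D3(BJ)/def2-SVP in the gas phase. Beside it stands a barrier of 9.3 kcal/mol in electronic energy above the minimum at the reactant end of the path at ωB97M-V/def2-TZVP//B3LYP-D3(BJ)/def2-SVP in the gas phase. How far has the bond change come at the transition state? Judged by how far the bond change has come at the transition state, 25% (under 40% early, over 60% late), the transition state is early; the per cent of the stretch says where it lies on the way, which is another measure. The path has a single stage. What do the energy and the new bond C9-C5 show at the transition state? At 30% of the stretch of the path in which the bonds change the electronic energy at B3LYP-D3(BJ)/def2-SVP in the gas phase is 11.1 kcal/mol above the minimum at the reactant end of the path, with C9-C5 at 2.45 Å (bond order 0.31). At 30% of that stretch the path is not yet at its end: the energy there lies 56.1 kcal/mol above the minimum at the product end of the path. The step has a reaction energy of -45.0 kcal/mol in electronic energy between the minima at the two ends of the path at B3LYP-D3(BJ)/def2-SVP in the gas phase. This step's reaction energy is better taken from ωB97M-V/def2-TZVP, which on the same geometries gives -52.2 kcal/mol.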